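Looking at `C=C[C@H](Cc1ccccc1)OC#N` next to `O=C=NC/C=C/Cc1ccccc1`, the forecaster thought at once of a shift across the allyl unit in a single event. The labelled version is `c1ccc(C[C@@H:4]([CH:9]=[CH2:1])[O:3][C:7]#[N:2])cc1>>c1ccc(C/[CH:4]=[CH:9]/[CH2:1][N:2]=[C:7]=[O:3])cc1`. Reading off the drawing: O3 sits on C4 and carries the cyano carbon C7, which ends in N2. C4 also bears the benzyl group and the vinyl unit C9 and C1. In the product N2-C1 is a new bond. O3-C4 is lost. C4-C9 and O3-C7 rise to double bonds, C9-C1 drops to a single bond and C7-N2 drops from a triple to a double bond. The reacting atoms O3, C7, N2, C1, C9 and C4 form a ring of six atoms at the transition state.

Notes on the forecaster's argument, kept short. The forecaster judged the isocyanate to be considerably more stable than the cyanate. It reasoned that a step with such a driving force should put its transition state near the reactant side, and that both changing bonds would be long there. The forecaster argued that C4 could carry partial positive charge comfortably, since it is secondary and benzyl-substituted. The allyl fragment was thought to spread that charge toward C1. The breaking bond was therefore expected to be stretched, and the forming bond was expected to be a bit longer than that. The forecaster pictured the cyanate nitrogen as a soft and weakly basic nucleophile, so the new bond should tighten only slowly. For the barrier, the forecaster assumed that shifts of this type would go readily near room temperature, and it thought the substitution at C4 would loosen the breaking bond further.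

Now the computed saddle point, geometry to start with. The optimised structure has O3-C4 at 2.05 Å at the transition state, against O3-C4 at 1.48 Å at the reactant end of the path. The blind forecast of 2.00 Å for O3-C4 at the transition state came out 0.05 Å too short, which counts as a hit. The other contact stands with N2-C1 at 2.45 Å, and it ends as N2-C1 at 1.44 Å at the product end of the path. For this distance, the blind forecast of 2.25 Å for N2-C1 at the transition state came out 0.20 Å too short.

Next question for my notes: how far along is each bond electronically? Convention to remember: charges are IAO charges and bond orders are Wiberg bond orders in the IAO basis, at B3LYP-D3(BJ)/def2-SVP. The ring shows an O3-C4 bond order of 0.32 at the transition state and an N2-C1 bond order of 0.17. In terms of progress, O3-C4 has made 61% of its change in bond order, while N2-C1 has made 18% of its change in bond order. Also worth keeping: on average the two forming and breaking bonds stand at 39% of their change in bond order. On where the saddle point lies: the blind forecast that the transition state would be early holds: the transition state is early.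

Energies come at the end. Convention again: the level is ωB97M-V/def2-TZVP//B3LYP-D3(BJ)/def2-SVP in the gas phase and the energies are given in electronic energy, unless something else is named; a barrier is counted from the minimum at the reactant end of the path. The overall change is a reaction energy in electronic energy between the minima at the two ends of the path at ωB97M-V/def2-TZVP//B3LYP-D3(BJ)/def2-SVP in the gas phase that comes to -24.5 kcal/mol. The method spread is worth copying down whole: the barrier in electronic energy above the minimum at the reactant end of the path in the gas phase, always with the saddle point and the minima on both sides as optimised at B3LYP-D3(BJ)/def2-SVP, comes to 13.3 kcal/mol at B3LYP-D3(BJ)/def2-SVP, 13.3 kcal/mol at B3LYP/6-31G(d), 11.1 kcal/mol at B3LYP-D3(BJ)/def2-TZVP, 20.4 kcal/mol at M06-2X/def2-TZVP and 18.2 kcal/mol at ωB97M-V/def2-TZVP. As to the height of the climb, the blind forecast of 23.0 kcal/mol for the barrier in electronic energy above the minimum at the reactant end of the path at ωB97M-V/def2-TZVP//B3LYP-D3(BJ)/def2-SVP in the gas phase came out 4.8 kcal/mol too high.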